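Which bonds change in this N-vinyl nitrile imine, and what stands on the atoms that react?

Begin with the drawing, `C/[CH:4]=[CH:7]/[N-:9][N+:3]#[C:2]c1cc(F)cc(F)c1>>C[C@@H:4]1[CH:7]=[N:9][N:3]=[C:2]1c1cc(F)cc(F)c1`, and with the groups at its two ends. As drawn, from left to right, this step is a 1,5-electrocyclisation of an N-vinyl nitrile imine.

On the left, C2 is the carbon end of the nitrile imine. It carries a phenyl ring with a fluorine at each of the two meta positions, and a triple bond joins it to N3. N3 bears the formal positive charge, and its neighbour N9 bears the formal negative charge. N9 is attached to C7, a vinyl carbon with one hydrogen, and C7 is doubly bonded to C4. C4 is the other end of the vinyl group; it holds one hydrogen and a methyl group, and the methyl group is drawn trans to N9 across the double bond.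

On the right stands a molecule with no formal charges. Its ring has five members, two of them adjacent nitrogens. The one new bond is C2-C4, and it closes that ring. No bond is gone in the drawing. C4-C7 drops to a single bond, N9-C7 rises to a double bond, and C2-N3 drops to a double bond. C4 now has four different partners and is drawn as a stereocentre with one configuration.

Electronic energies in the gas phase are used throughout; each reaction energy is taken between the reactant and the product, each at its lowest located minimum; the geometries come from B3LYP-D3(BJ)/def2-SVP and stay the same at both levels. The reaction energy of this step is -36.8 kcal/mol at B3LYP-D3(BJ)/def2-SVP, -50.1 kcal/mol at ωB97M-V/def2-TZVP, a shift of -13.3 kcal/mol. Over 153 counted steps of this class, the shift has a median of -11.4 kcal/mol, eight of ten from -12.7 kcal/mol to -10.4 kcal/mol; among those counted, this step lies under that span. Given a further step of the class, take 11.4 kcal/mol off its reaction energy at B3LYP-D3(BJ)/def2-SVP to estimate the one at ωB97M-V/def2-TZVP, allowing 1.3 kcal/mol (how far that span reaches from its median); such a margin covers the move from one level to the other and says nothing of the error left at the second. Worked on this step, -36.8 kcal/mol less 11.4 kcal/mol makes -48.2 kcal/mol; at ωB97M-V/def2-TZVP the calculation gives -50.1 kcal/mol; the two values lie 1.9 kcal/mol apart, outside the margin; if the 11.4 kcal/mol is left out, the gap comes to 13.3 kcal/mol.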